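In `C[C:3]#[N+:8][C-:6](c1ccc(C#N)cc1)[CH:7]=[CH2:2]`, C3 carries a methyl group and stands in a triple bond to N8, C2 is the methylene end of a vinyl group, and C7 links that end to C6. N8 bears a formal positive charge and C6 a formal negative one, and C6 also holds the group that varies through the series. In this member that group is 4-cyanophenyl. The ring closure as drawn is `C[C:3]#[N+:8][C-:6](c1ccc(C#N)cc1)[CH:7]=[CH2:2]>>C[C:3]1=[N:8][C:6](c2ccc(C#N)cc2)=[CH:7][CH2:2]1`. All six members share these changes: C3-C2 forms, C3-N8 drops to a double bond, C6-C7 rises to a double bond and C7-C2 drops to a single bond. The product `CC1=NC(c2ccc(C#N)cc2)=CC1` holds a five-membered ring of four carbons and one nitrogen, and the same ring appears in every member.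

What differs sits on C6 alone, an atom bonded to C7 and N8 and outside the new bond. Four members carry a phenyl ring there. In the 4-cyanophenyl member, in the 4-(methoxycarbonyl)phenyl member `[CH2:2]=[CH:7][C-:6]([N+:8]#[C:3]C)c1ccc(C(=O)OC)cc1` and in the 4-methoxyphenyl member `[CH2:2]=[CH:7][C-:6]([N+:8]#[C:3]C)c1ccc(OC)cc1`, the substituent stands on the ring carbon opposite the point of attachment. In the 2-methoxyphenyl member `[CH2:2]=[CH:7][C-:6]([N+:8]#[C:3]C)c1ccccc1OC`, the methoxy group stands on the ring carbon beside that point. The other two members put a heteroatom directly on C6: oxygen in the methoxy member `C=C[C-]([N+]#CC)OC` and fluorine in the fluoro member `C=C[C-](F)[N+]#CC`.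

How high is the barrier to closing the ring, and does it shift with the atom attached to C6? Do the length of the new bond, the charges on its two ends or the reaction energy change from member to member as well? For the energies that answer these questions, barriers are counted from the reactant at its lowest located minimum; unless something else is named they are given in electronic energy, in the gas phase, at ωB97M-V/def2-TZVP//B3LYP-D3(BJ)/def2-SVP.

For the two phenyl rings whose substituent is joined through carbon, the barrier in electronic energy above the reactant at its lowest located minimum at ωB97M-V/def2-TZVP//B3LYP-D3(BJ)/def2-SVP in the gas phase for the 4-cyanophenyl member, 8.9 kcal/mol, and that for the 4-(methoxycarbonyl)phenyl member, 9.0 kcal/mol, are about the same. A phenyl ring and an oxygen on C6 stand side by side in the next pair: the barrier in electronic energy above the reactant at its lowest located minimum at ωB97M-V/def2-TZVP//B3LYP-D3(BJ)/def2-SVP in the gas phase for the 4-methoxyphenyl member, 8.8 kcal/mol, and that for the methoxy member, 7.8 kcal/mol, are about the same. Fluorine on C6 and the methoxy group beside the point of attachment form the remaining pair: the barrier in electronic energy above the reactant at its lowest located minimum at ωB97M-V/def2-TZVP//B3LYP-D3(BJ)/def2-SVP in the gas phase for the fluoro member, 8.7 kcal/mol, and that for the 2-methoxyphenyl member, 9.0 kcal/mol, are about the same. Over all six, the calculation spans a range of 1.2 kcal/mol between the lowest and the highest value of the barrier in electronic energy above the reactant at its lowest located minimum at ωB97M-V/def2-TZVP//B3LYP-D3(BJ)/def2-SVP in the gas phase in the series.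

Where on the path does the saddle point lie, and how is charge placed there? For the charges below, the bond orders are of Wiberg's kind, in the IAO basis and the charges are IAO charges, at B3LYP-D3(BJ)/def2-SVP. In the optimised structures, the transition state is early in all six members. The calculation arranges the members in rising order of the length of C3-C2 at the transition state: the 4-(methoxycarbonyl)phenyl member, 2.42 Å, and the 4-cyanophenyl member, 2.42 Å, and the 2-methoxyphenyl member, 2.43 Å, and the 4-methoxyphenyl member, 2.43 Å, about the same; the methoxy member, 2.47 Å, and the fluoro member, 2.48 Å, about the same.

Now the charges on the two ends of that bond. The three members with a substituent opposite the point of attachment have a charge of 0.09 e on C3 at the transition state of the 4-cyanophenyl member, a charge of 0.08 e on C3 at the transition state of the 4-(methoxycarbonyl)phenyl member and a charge of 0.06 e on C3 at the transition state of the 4-methoxyphenyl member. The remaining members have a charge of 0.01 e on C3 at the transition state of the methoxy member, a charge of 0.04 e on C3 at the transition state of the fluoro member and a charge of 0.06 e on C3 at the transition state of the 2-methoxyphenyl member. At the methylene end, the same three members show a charge of -0.32 e on C2 at the transition state of the 4-cyanophenyl member, a charge of -0.32 e on C2 at the transition state of the 4-(methoxycarbonyl)phenyl member and a charge of -0.32 e on C2 at the transition state of the 4-methoxyphenyl member. The other three show a charge of -0.29 e on C2 at the transition state of the methoxy member, a charge of -0.30 e on C2 at the transition state of the fluoro member and a charge of -0.33 e on C2 at the transition state of the 2-methoxyphenyl member.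

What energy does closing the ring deliver in each case? The product `C[C:3]1=[N:8][C:6](c2ccc(C#N)cc2)=[CH:7][CH2:2]1` stands at a reaction energy of -52.1 kcal/mol in electronic energy between the separate, relaxed molecules of the two sides at ωB97M-V/def2-TZVP//B3LYP-D3(BJ)/def2-SVP in the gas phase for the 4-cyanophenyl member. For `COC(=O)c1ccc([C:6]2=[CH:7][CH2:2][C:3](C)=[N:8]2)cc1` the closure gives a reaction energy of -51.9 kcal/mol in electronic energy between the separate, relaxed molecules of the two sides at ωB97M-V/def2-TZVP//B3LYP-D3(BJ)/def2-SVP in the gas phase for the 4-(methoxycarbonyl)phenyl member. Ring closure to `COc1ccc([C:6]2=[CH:7][CH2:2][C:3](C)=[N:8]2)cc1` comes with a reaction energy of -52.6 kcal/mol in electronic energy between the separate, relaxed molecules of the two sides at ωB97M-V/def2-TZVP//B3LYP-D3(BJ)/def2-SVP in the gas phase for the 4-methoxyphenyl member. With the methoxy group beside the point of attachment, `COc1ccccc1[C:6]1=[CH:7][CH2:2][C:3](C)=[N:8]1` is reached with a reaction energy of -53.3 kcal/mol in electronic energy between the separate, relaxed molecules of the two sides at ωB97M-V/def2-TZVP//B3LYP-D3(BJ)/def2-SVP in the gas phase for the 2-methoxyphenyl member. Oxygen on C6 gives `COC1=CCC(C)=N1` at a reaction energy of -54.4 kcal/mol in electronic energy between the separate, relaxed molecules of the two sides at ωB97M-V/def2-TZVP//B3LYP-D3(BJ)/def2-SVP in the gas phase for the methoxy member. The fluorine-bearing ring `CC1=NC(F)=CC1` closes with a reaction energy of -53.9 kcal/mol in electronic energy between the separate, relaxed molecules of the two sides at ωB97M-V/def2-TZVP//B3LYP-D3(BJ)/def2-SVP in the gas phase for the fluoro member.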